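Bonds to make and break, read off `COC(=O)c1ccc([C:4]#[N+:5][N-:7]/[CH:3]=[N:8]/C)cc1>>COC(=O)c1ccc(-[c:4]2[n:8](C)[cH:3][n:7][n:5]2)cc1`: C4-N8 forms, and nothing is drawn as breaking outright. The open chain runs C4, N5, N7, C3, N8, so joining its two ends closes a ring. The product carries a five-membered ring. Around that new bond the drawing reshuffles the rest: C3-N8 drops to a single bond and N7-C3 rises to a double bond, while C4-N5, drawn triple in the reactant, ends up as a ring bond. N5 holds the formal plus charge and N7 the formal minus charge. The aryl ring on C4 carries the ester group, and N8 carries the methyl group.

The step drawn here, read from left to right, is a ring closure of an N-imidoyl nitrile imine to a 4H-1,2,4-triazole.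

Questions for this one saddle point: how high is the barrier, how does the number move from one kind of energy to the next, and where does the count start?

Unless something else is named, an energy here is an electronic energy at ωB97M-V/def2-TZVP on geometries from B3LYP-D3(BJ)/def2-SVP in the gas phase and a barrier is counted from the reactant at its lowest located minimum. On that footing the calculation gives a barrier of 4.8 kcal/mol at ωB97M-V/def2-TZVP//B3LYP-D3(BJ)/def2-SVP in the gas phase, in electronic energy, above the reactant at its lowest located minimum.

Now the kinds of energy, one at a time. Zero-point energy is the vibrational energy that a molecule keeps even in its lowest vibrational state. With that term included, the step has a barrier of 4.3 kcal/mol at ωB97M-V/def2-TZVP//B3LYP-D3(BJ)/def2-SVP in the gas phase, in electronic energy with zero-point energy, above the reactant at its lowest located minimum. Enthalpy comes next, with a barrier of 3.8 kcal/mol at ωB97M-V/def2-TZVP//B3LYP-D3(BJ)/def2-SVP in the gas phase, in enthalpy, above the reactant at its lowest located minimum. Checked against the smaller level: the barrier, counted from the reactant at its lowest located minimum, moves by 1.0 kcal/mol when enthalpy takes the place of electronic energy at B3LYP-D3(BJ)/def2-SVP in the gas phase: the two values count as about the same. Then harmonic free energy, where the step shows a barrier of 5.4 kcal/mol at ωB97M-V/def2-TZVP//B3LYP-D3(BJ)/def2-SVP in the gas phase, in free energy (harmonic, 1 atm), above the reactant at its lowest located minimum. Changing the standard state brings a barrier of 5.4 kcal/mol at ωB97M-V/def2-TZVP//B3LYP-D3(BJ)/def2-SVP in the gas phase, in free energy (harmonic, 1 M), above the reactant at its lowest located minimum. The low modes get their own treatment in a barrier of 5.0 kcal/mol at ωB97M-V/def2-TZVP//B3LYP-D3(BJ)/def2-SVP in the gas phase, in free energy (low modes after Grimme, 1 atm), above the reactant at its lowest located minimum. The standard-state change on top of that treatment brings a barrier of 5.0 kcal/mol at ωB97M-V/def2-TZVP//B3LYP-D3(BJ)/def2-SVP in the gas phase, in free energy (low modes after Grimme, 1 M), above the reactant at its lowest located minimum.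

Next, the starting point. The reactant is one molecule, so there are no separated partners to count from. The path has a start of its own, and the count from there comes to a barrier of 4.8 kcal/mol at ωB97M-V/def2-TZVP//B3LYP-D3(BJ)/def2-SVP in the gas phase, in electronic energy, above the minimum at the reactant end of the path.

Now the end of the path, with the ring closed. The closure has a -51.7 kcal/mol reaction energy at B3LYP-D3(BJ)/def2-SVP in the gas phase, in electronic energy, between the minima at the two ends of the path. The closure also has a -60.6 kcal/mol reaction energy at ωB97M-V/def2-TZVP//B3LYP-D3(BJ)/def2-SVP in the gas phase, in electronic energy, between the minima at the two ends of the path.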